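`[CH:8]#[N+:6][CH2-:1].C1C[C:4](=[O:2])C1>>C1C[C:4]2(C1)[CH:8]=[N:6][CH2:1][O:2]2`

`C[C:8]#[N+:6][CH2-:1].C1C[C:4](=[O:2])C1>>C[C:8]1=[N:6][CH2:1][O:2][C:4]12CCC2`

The two reactions shown share their class: either one, taken from left to right as drawn, is a 1,3-dipolar cycloaddition of a nitrile ylide to a carbonyl group.

One change separates the two: C8 bears a hydrogen in the hydrogen member and a methyl group in the methyl member. The left-hand side of each holds two molecules. One is the nitrile ylide, with C8 triple-bonded to the positively charged N6, and N6 bonded to the negatively charged methylene carbon C1. The other is the four-membered ring ketone, with C4 as its carbonyl carbon and O2 as its carbonyl oxygen. The right-hand side holds one uncharged molecule: a five-membered ring of C8, N6, C1, O2 and C4, with C4 also belonging to the four-membered ring as the spiro atom. Two bonds form, C8-C4 and C1-O2. C4-O2 drops to a single bond, and C8 and N6 are now joined by a double bond. No connection between atoms is gone. On both sides the changed group stands directly on C8, one of the atoms whose bonds change.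

Reactants and products keep the structures optimised at B3LYP-D3(BJ)/def2-SVP, where their harmonic frequencies are computed as well; a difference of 1.0 kcal/mol or less is too close to call; above that, the lower reaction energy is the more negative or less positive one; a reaction energy is, for both members, the difference between the separate, relaxed molecules of the two sides, left-hand side subtracted from right-hand side; the level B3LYP-D3(BJ)/def2-SVP and the gas phase are common to the four reaction energies; in the free energies the temperature is 298.15 K and each molecule is an ideal gas at 1 atm; two molecules end as one in both reactions: translation and rotation are given up for vibration, a loss of entropy that the free energy counts and the electronic energy does not.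

Taken in electronic energy, the reaction energy is -52.2 kcal/mol in the hydrogen member's case and -54.3 kcal/mol in the methyl member's: the methyl member is lower in reaction energy by 2.1 kcal/mol.

In free energy the hydrogen member shows a reaction energy of -32.1 kcal/mol, the methyl member one of -33.7 kcal/mol; the methyl member's reaction energy is the lower of the two, by 1.6 kcal/mol.

The difference, the methyl member's reaction energy less the hydrogen member's, is itself a reaction energy: that of a formal exchange, the methyl member's reaction run forwards and the hydrogen member's run backwards.

As the kind of energy changes, the hydrogen member's reaction energy shifts by +20.1 kcal/mol, the methyl member's by +20.6 kcal/mol; the difference reads -2.1 kcal/mol in electronic energy and -1.6 kcal/mol in free energy and so changes by 0.5 kcal/mol.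

In this class, where 35 pairs of 33 reactions are counted, one reaction energy shifts by 19.6 kcal/mol and a pair's difference by 0.6 kcal/mol (median sizes); in eight pairs out of ten the difference changes by 0.8 kcal/mol at most; a lower member can be named in electronic energy in 25 pairs: in free energy the same member is lower in 19, the other in none, and the call is too close in 6; that count includes this pair.

If a further pair from the class is to be judged, the difference in free energy can be put equal to the one in electronic energy, a rule that is off by 0.8 kcal/mol or less eight times out of ten; of the 25 ranked pairs the ranking survives in 19; the 0.6 kcal/mol of a difference compares with 19.6 kcal/mol for a reaction energy on its own: at least double; agreement between the two settings is counted; the accuracy of the harmonic treatment is a separate matter.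

In this pair the difference changes by 0.5 kcal/mol, within the rule's 0.8 kcal/mol; in electronic energy as in free energy, the lower reaction energy belongs to the methyl member.

How often such an estimate holds was counted on some computed cases of the class; for further cases it may hold less often.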